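Start at the reactant end of the path and read the step as drawn: `O=C1CC[N+:2](=[CH2:3])[N-:4]1.C[C:8](CO)=[CH2:6]>>C[C@:8]1(CO)[N:4]2C(=O)CC[N:2]2[CH2:3][CH2:6]1`.

The step drawn here, read from left to right, is a 1,3-dipolar cycloaddition of an azomethine imine to an alkene.

Take the two partners one at a time. In `O=C1CC[N+:2](=[CH2:3])[N-:4]1` you have a ring of five atoms. It holds a carbonyl group, two methylene groups and two nitrogens, N2 and N4. N2 bears the formal positive charge and carries C3, a methylene end outside the ring, through a double bond. N4, its neighbour, bears the formal negative charge and is bonded to the carbonyl carbon. So C3, N2 and N4 make up the dipole, with N2 as its middle atom. The second partner, `C[C:8](CO)=[CH2:6]`, is an alkene: C6 is a methylene end, and C8 carries a methyl group and a hydroxymethyl group.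

What has to change? Read the two sides against each other. Two bonds form, C3-C6 and N4-C8. C3-N2 drops to a single bond. C6-C8 drops to a single bond as well. The product, `C[C@@:8]1(CO)[CH2:6][CH2:3][N:2]2CCC(=O)[N:4]21`, holds two five-membered rings that share both nitrogens. C8 is bonded there to N4, C6, the methyl group and the hydroxymethyl group. The transition state on this path has the exo shape.

For the numbers that follow, the level is B3LYP-D3(BJ)/def2-SVP in the gas phase, the energies are given in electronic energy and a barrier is counted from the complex of the two partners, unless something else is named. Also, by bond order is meant the Wiberg bond order in the IAO basis.

Now fix your eye on the two gaps, C3-C6 and N4-C8: the point at 2% of the stretch of the path in which the bonds change has an electronic energy at B3LYP-D3(BJ)/def2-SVP in the gas phase of 6.1 kcal/mol above the complex of the two partners, with 2.70 Å for C3-C6 (bond order 0.07), 2.75 Å for N4-C8 (0.04).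

Where does the transition state lie? The transition state is reached at 36% of the stretch of the path in which the bonds change.

How high is it? The climb there comes out as a barrier of 12.8 kcal/mol at B3LYP-D3(BJ)/def2-SVP in the gas phase, in electronic energy, above the complex of the two partners. Right beside it stands a barrier of 16.7 kcal/mol at ωB97M-V/def2-TZVP//B3LYP-D3(BJ)/def2-SVP in the gas phase, in electronic energy, above the complex of the two partners.

Which of the two new bonds has come further at the transition state? C3-C6 is further along than N4-C8 at the transition state.

Do C3-C6 and N4-C8 change together or one after the other? Along the path C3-C6 changes before N4-C8.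

And where does each of them reach the middle of its change? C3-C6 reaches half of its change at 40% of the stretch of the path in which the bonds change, and N4-C8 reaches half of its change at 64% of that stretch.

Return to C3-C6 and N4-C8 once more: the point at 76% of the stretch of the path in which the bonds change has an electronic energy at B3LYP-D3(BJ)/def2-SVP in the gas phase of 7.0 kcal/mol below the complex of the two partners, with 1.57 Å for C3-C6 (bond order 0.94), 2.00 Å for N4-C8 (0.60).

The point at 76% of that stretch is not the path's end: its energy stands 29.5 kcal/mol above the minimum at the product end of the path.

For the step you get a -36.5 kcal/mol reaction energy at B3LYP-D3(BJ)/def2-SVP in the gas phase, in electronic energy, between the minima at the two ends of the path.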